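Reading the drawing as a synthetic chemist, I start with the ring in `CC(=O)O[C:1]1=[CH:9][CH2:7][O:5][C:2](=O)[CH2:6]1`, which has six atoms. An acetate group stands on C1, one end of the ring double bond C1-C9. The methylene C6 joins C1 to the carbonyl carbon C2, and the ring oxygen O5 links C2 to the methylene C7, which is bonded to C9.

Two bonds break in this step, C6-C2 and C7-O5. C2 leaves with O5 and its carbonyl oxygen as carbon dioxide, `O=[C:2]=[O:5]`, and O5-C2 rises to a double bond. In the remaining four-carbon chain, C6-C1 and C9-C7 each rise to a double bond, while C1-C9 drops to a single bond. That leaves `[CH2:7]=[CH:9][C:1](=[CH2:6])OC(C)=O`, with the acetate group still on C1.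

How high is the barrier to this loss of carbon dioxide? What is the energy balance between the two sides? A paper usually quotes one barrier, so how far does that number differ from level to level?

The calculation located the saddle point and the minima on both sides at B3LYP-D3(BJ)/def2-SVP, and every other level here is a single point on those geometries. For what follows, energies are given in electronic energy at B3LYP-D3(BJ)/def2-SVP in the gas phase, unless something else is named, and a barrier is counted from the reactant at its lowest located minimum. The step has a 38.0 kcal/mol barrier in electronic energy above the reactant at its lowest located minimum at B3LYP-D3(BJ)/def2-SVP in the gas phase. Between the two sides, the calculation puts a 2.0 kcal/mol reaction energy in electronic energy between the separate, relaxed molecules of the two sides at B3LYP-D3(BJ)/def2-SVP in the gas phase.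

The first level to try keeps the basis set of the geometry's own level. The single point there comes to a 38.7 kcal/mol barrier in electronic energy above the reactant at its lowest located minimum at B3LYP/def2-SVP//B3LYP-D3(BJ)/def2-SVP in the gas phase. Alongside it stands a -2.1 kcal/mol reaction energy in electronic energy between the separate, relaxed molecules of the two sides at B3LYP/def2-SVP//B3LYP-D3(BJ)/def2-SVP in the gas phase. In electronic energy in the gas phase, the change from B3LYP-D3(BJ)/def2-SVP to B3LYP/def2-SVP//B3LYP-D3(BJ)/def2-SVP moves the barrier, counted from the reactant at its lowest located minimum, by 0.7 kcal/mol, which counts as about the same.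

Next, the same functional name appears with another basis set. This single point comes to a 37.6 kcal/mol barrier in electronic energy above the reactant at its lowest located minimum at B3LYP/6-31G(d)//B3LYP-D3(BJ)/def2-SVP in the gas phase. The two sides are then separated by a -0.4 kcal/mol reaction energy in electronic energy between the separate, relaxed molecules of the two sides at B3LYP/6-31G(d)//B3LYP-D3(BJ)/def2-SVP in the gas phase. In electronic energy in the gas phase, the change from B3LYP-D3(BJ)/def2-SVP to B3LYP/6-31G(d)//B3LYP-D3(BJ)/def2-SVP moves the barrier, counted from the reactant at its lowest located minimum, by 0.4 kcal/mol, which counts as about the same.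

The last level keeps that basis set and changes the functional. Its single point comes to a 46.5 kcal/mol barrier in electronic energy above the reactant at its lowest located minimum at M06-2X/6-31G(d)//B3LYP-D3(BJ)/def2-SVP in the gas phase. With it goes a 7.9 kcal/mol reaction energy in electronic energy between the separate, relaxed molecules of the two sides at M06-2X/6-31G(d)//B3LYP-D3(BJ)/def2-SVP in the gas phase. In electronic energy in the gas phase, the change from B3LYP-D3(BJ)/def2-SVP to M06-2X/6-31G(d)//B3LYP-D3(BJ)/def2-SVP raises the barrier, counted from the reactant at its lowest located minimum, by 8.5 kcal/mol. Outside that comparison, ωB97M-V/def2-TZVP, which benchmarks usually find more accurate, gives this step a barrier of 43.1 kcal/mol and a reaction energy of +2.5 kcal/mol on the same geometries.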